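Look at the reacting atoms as drawn, and at what sits on them: `O=C1C(Cl)=C(Nc2ccc(CC[OH:2])cc2)C(=O)c2ncccc21.Cn1cc[n+:4]([C:7](C)=O)c1.CC(C)[C:6](=O)[O-:5]>>C[C:7](=O)[O:2]CCc1ccc(NC2=C(Cl)C(=O)c3cccnc3C2=O)cc1.CC(C)[C:6](=O)[OH:5].Cn1cc[n:4]c1`. You have three partners. In the substrate, O2 is a hydroxyl oxygen carrying H2, at the end of a two-carbon chain on a benzene ring. In the acetyl methylimidazolium, C7 is an acetyl carbon with a methyl group and a doubly bonded oxygen, and its remaining bond goes to N4, the ring nitrogen with the formal positive charge. In the isobutyrate, O5 is the oxygen with the formal negative charge, and it sits on the carboxylate carbon C6. Which bonds have to change? O2-C7 forms and H2-O5 forms, while C7-N4 breaks and O2-H2 breaks. In the products you find an acetate ester on the chain, isobutyric acid and neutral methylimidazole.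

What happens here is an acyl transfer from an acyl imidazolium ion to an alcohol, with a carboxylate taking the proton.

What would you expect from these structures? The forecaster was shown the drawings, the bonds that change, the method and what was asked, but no number. The forecaster reasoned that the positively charged ring would make C7 very electrophilic and would be an excellent leaving group. The forecaster pictured the reactants in the gas phase as a tightly bound ion pair, and it thought that this stabilisation would be partly lost as charge was neutralised. It expected a further cost for distorting the alcohol and pyramidalising the acyl carbon. The forecaster assumed a clearly exothermic reaction, and it reasoned that this would work in the barrier's favour.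

What about the proton? The forecaster reasoned that the alcohol would be a poor nucleophile until it had largely lost its proton. It thought the isobutyrate would be a strong base in the gas phase. It concluded that H2 should sit closer to O5 than to O2 at the saddle. And the leaving group? The forecaster argued that the imidazole would leave readily, and that C7-N4 should be clearly stretched at the transition state.

Now to the calculated structures. In the reactants you have C7-N4 of length 1.47 Å at the start of the path and an O2-H2 distance of 1.01 Å at the path's reactant end. The optimised saddle point shows 1.96 Å for O2-C7 and 1.27 Å for H2-O5 and 1.51 Å for C7-N4 and 1.14 Å for O2-H2. On the proton, the guess of 1.10 Å for H2-O5 proved 0.17 Å too short. The forecast of 1.70 Å for C7-N4 proved 0.19 Å too long.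

For the next question you need one convention: the bond orders are of Wiberg's kind, taken from GFN2-xTB. How far has each bond changed at the transition state? You read O2-C7 with a bond order of 0.30 at the saddle and H2-O5 with a bond order of 0.35. The two breaking bonds give C7-N4 with a bond order of 0.83 and O2-H2 with a bond order of 0.47. On the isobutyrate you find C6-O5 with a bond order of 1.37. The products have an O2-C7 separation of 1.37 Å in the path's last minimum and an H2-O5 distance of 0.98 Å in the path's last minimum.

How high is the climb? Barriers are counted from the path's first minimum, in gas-phase electronic energy; at the reactant end the molecules form one complex. A neural network potential named OrbMol v2 produced both geometries and energies. The potential was trained to match ωB97M-V/def2-TZVPD. Electronic energies were corrected by a small network trained on related steps at the potential's target DFT level. The step needs an activation barrier of 3.6 kcal/mol. The blind forecast of 12.0 kcal/mol for the barrier was 8.4 kcal/mol too high. And how does the step finish? Its balance is an energy of reaction of -24.4 kcal/mol, from the first minimum to the last, the products staying together as one complex. One arrangement and conformer of the partners was followed, and a lower one is not ruled out. The electronic energies hold no zero-point energy, while a hydrogen moves in this step. The path ends with the imidazole off the carbon, and a shallow adduct in between cannot be ruled out at the reference level.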